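Start with what the drawing carries at its reacting atoms: `C[C:9]#[N+:4][O-:3].CO/[CH:2]=[CH:6]/C=O>>CO[C@H:2]1[O:3][N:4]=[C:9](C)[C@@H:6]1C=O`. Take one partner, `C[C:9]#[N+:4][O-:3]`. Its carbon C9 bears a methyl group and has a triple bond to N4; N4 carries the formal positive charge, and O3, at the end of the chain, carries the formal negative charge. Now the other partner, `CO/[CH:2]=[CH:6]/C=O`. What sits on its double bond? C2 bears a methoxy group and one hydrogen, C6 bears a formyl group, the aldehyde, and one hydrogen, and the drawing puts these two groups on opposite sides of C2-C6.

The step drawn here, read from left to right, is a 1,3-dipolar cycloaddition of a nitrile oxide to an alkene.

What happens atom by atom? Two bonds form. C9-C6 is a new bond, joining the methyl-bearing carbon of the nitrile oxide to the formyl-bearing carbon of the alkene. O3-C2 is a new bond, joining the terminal oxygen to the methoxy-bearing carbon. Does any bond break? As drawn, none does. Count the atoms: everything in the two reactants stands in the product, and nothing leaves. What you see instead is a change of drawn order. C6-C2 drops to a single bond, and C9-N4 goes from the triple bond of the drawing to a double bond. N4-O3 is drawn as a single bond on both sides, and the formal charges on N4 and O3 are gone in the product.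

Now read the product, `CO[C@H:2]1[O:3][N:4]=[C:9](C)[C@@H:6]1C=O`. Walk round its ring: C2, O3, N4, C9, C6, and back to C2, a five-membered ring. Which groups does it carry? C2 keeps the methoxy group and has two oxygens on it, the methoxy oxygen and the ring oxygen O3. C6 keeps the formyl group and stands between C2 and C9. C9 keeps the methyl group and holds the ring's one double bond, to N4. Which way round have the partners joined? The drawing tells you: O3 goes to the methoxy end of the alkene, C9 to the formyl end. So the methoxy and formyl groups stand on neighbouring ring carbons, C2 and C6, and each of these two carbons is a stereocentre in the product, with one hydrogen.

Energies are electronic, at B3LYP-D3(BJ)/def2-SVP in the gas phase, counted from the complex of the two partners; how far a bond has come means the share made of its change in Wiberg bond order between the path's two ends. 15.3 kcal/mol is the barrier, -27.7 kcal/mol the reaction energy. At the saddle point C9-C6 measures 2.18 Å (bond order 0.29) and O3-C2 measures 2.26 Å (bond order 0.24). The 1,461 steps of its class, computed alike, have a median of 26% for how far the two forming bonds have come at the saddle point, and eight of ten lie between 21% and 31%; here it is 28% on the mean: this step lies inside that span. Halved at the median of their reaction energies, -34.6 kcal/mol, these steps show a median of 24% at the saddle points of the more downhill half and of 29% in the other half: in this class the bonds have come less far at the saddle points of the more downhill steps; this step is of the less downhill half. Taken class by class, 87 classes computed alike: the classes' saddle points lie at a median of 27% in the third with the most downhill median reaction energies (-107.9 kcal/mol to -31.5 kcal/mol), 39% in the middle third, 51% in the third at the uphill end (-9.5 kcal/mol to +39.7 kcal/mol); this step's class, at -34.6 kcal/mol, belongs to the first third; for related steps textbooks know this direction, the more downhill the earlier the saddle point, as the Hammond postulate. A next step of this step's class has 5 points to allow for around the class's median: eight of ten or more of its steps keep within that; less far the more downhill that next step is. For steps of this kind the more reliable ωB97M-V/def2-TZVP puts the reaction energy about 10 kcal/mol lower than B3LYP-D3(BJ)/def2-SVP does, which would make it about -38 kcal/mol for this step. At ωB97M-V/def2-TZVP the median reaction energy for this step's class would be about -45 kcal/mol in place of -34.6 kcal/mol.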